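Notes to self on what "the barrier" means for this step. Start with the drawing: `C/[CH:1]=[CH:3]/[CH2:4][O:7]/[CH:6]=[CH:8]/C(=O)C(F)(F)F`. C1 carries a methyl group and is double-bonded to C3. C4 is a methylene joined to O7. On the other side of O7 sits the C6-C8 double bond, and C8 carries the trifluoroacetyl group. The product is `C[C@@H:1]([CH:3]=[CH2:4])[C@H:8](C(=O)C(F)(F)F)[CH:6]=[O:7]`. Reading one against the other: C8-C1 forms and O7-C4 breaks. C6-O7 rises to a double bond, giving the aldehyde, and C4-C3 rises to a double bond, giving the terminal vinyl group. C8-C6 drops to a single bond and C3-C1 drops to a single bond. The reacting atoms form a ring of six atoms at the transition state, here in the boat shape, with the trifluoroacetyl carbonyl group s-cis to the C6-C8 double bond.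

What would one expect without numbers? The forecaster reasoned that conjugation of the ketone with the enol ether should stabilise the reactant and would be partly given up as C8 pyramidalises. It reasoned that the same ketone should stabilise enolate character on the oxygen-bearing fragment, and it thought that the two effects would largely cancel. The forecaster expected an extra cost for the boat shape and some more for the s-cis arrangement. For the reaction energy, the forecaster thought that turning an enol ether into a carbonyl group should pay well. Against that, it expected losses from the terminal alkene, from the conjugation given up and from the two adjacent stereocentres in the product.

Convention before any energy: unless something else is named, an energy here is an electronic energy at ωB97M-V/def2-TZVP on geometries from B3LYP-D3(BJ)/def2-SVP in the gas phase, and a barrier is counted from the reactant at its lowest located minimum. For the saddle point the calculation gives a barrier of 35.0 kcal/mol in electronic energy above the reactant at its lowest located minimum at ωB97M-V/def2-TZVP//B3LYP-D3(BJ)/def2-SVP in the gas phase. On the height of the climb, the blind forecast of 30.0 kcal/mol for the barrier in electronic energy above the reactant at its lowest located minimum at ωB97M-V/def2-TZVP//B3LYP-D3(BJ)/def2-SVP in the gas phase was 5.0 kcal/mol too low. The blind forecast of -16.0 kcal/mol for the reaction energy in electronic energy between the separate, relaxed molecules of the two sides at ωB97M-V/def2-TZVP//B3LYP-D3(BJ)/def2-SVP in the gas phase was 10.1 kcal/mol too low.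

Now the kinds of energy. With the vibrational ground level counted in, going from electronic energy to electronic energy with zero-point energy at B3LYP-D3(BJ)/def2-SVP in the gas phase lowers the barrier, counted from the reactant at its lowest located minimum, by 2.0 kcal/mol. The enthalpy of activation is the difference in enthalpy between the saddle point and the starting minimum, thermal terms included. For this step, going from electronic energy to enthalpy at B3LYP-D3(BJ)/def2-SVP in the gas phase lowers the barrier, counted from the reactant at its lowest located minimum, by 2.2 kcal/mol. Next, going from electronic energy to free energy (harmonic, 1 atm) at B3LYP-D3(BJ)/def2-SVP in the gas phase moves the barrier, counted from the reactant at its lowest located minimum, by 0.4 kcal/mol, which counts as about the same. With the low modes treated after Grimme, going from electronic energy to free energy (low modes after Grimme, 1 atm) at B3LYP-D3(BJ)/def2-SVP in the gas phase lowers the barrier, counted from the reactant at its lowest located minimum, by 1.2 kcal/mol. At the other standard state the same treatment leaves a barrier of 33.9 kcal/mol in free energy (low modes after Grimme, 1 M) above the reactant at its lowest located minimum at ωB97M-V/def2-TZVP//B3LYP-D3(BJ)/def2-SVP in the gas phase.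

Last, the starting point of the count. Following the path back from the saddle point to its own end yields a barrier of 35.0 kcal/mol in electronic energy above the minimum at the reactant end of the path at ωB97M-V/def2-TZVP//B3LYP-D3(BJ)/def2-SVP in the gas phase.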